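Notes for later, on one step. Start from the drawing, `[CH:2]#[N+:8][NH-:4].CCC[C:6]#[C:5]C>>CCC[c:6]1[nH:4][n:8][cH:2][c:5]1C`. C2 carries one hydrogen and is bonded to N8, N8 carries the formal plus charge, and N4 carries one hydrogen and the formal minus charge. In the other partner, C5 and C6 are the two carbons of the triple bond. C5 bears a methyl group and C6 bears a propyl group. Neither end of that triple bond has a hydrogen.

As drawn, from left to right, this step is a 1,3-dipolar cycloaddition of a nitrile imine to an alkyne.

Two bonds form, C2-C5 and N4-C6. The reacting atoms make a ring of five atoms at the transition state.

Now, what one would expect from these structures alone. The small unsubstituted nitrile imine should add readily to a triple bond. The forecaster reasoned that the two alkyl groups would raise the frontier orbital energy of the alkyne, and it expected a barrier somewhat above that of a terminal alkyne. For the reaction energy, the forecaster reasoned that an unstable dipole and an alkyne would trade their pi bonds for new sigma bonds in an aromatic ring. It expected a strongly exothermic reaction energy.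

Time for the energies. What follows is electronic energy at ωB97M-V/def2-TZVP on geometries from B3LYP-D3(BJ)/def2-SVP in the gas phase, with each barrier counted from the separated molecules, wherever nothing else is named. The calculation assigns this saddle point a 12.2 kcal/mol barrier at ωB97M-V/def2-TZVP//B3LYP-D3(BJ)/def2-SVP in the gas phase, in electronic energy, above the separated molecules. The blind forecast of 12.0 kcal/mol for the barrier in electronic energy above the separated molecules at ωB97M-V/def2-TZVP//B3LYP-D3(BJ)/def2-SVP in the gas phase proved 0.2 kcal/mol too low, which counts as a hit.

That count starts from one zero, the separated molecules. The complex at the reactant end of the path is another zero. Counted from there, the step has a 16.7 kcal/mol barrier at ωB97M-V/def2-TZVP//B3LYP-D3(BJ)/def2-SVP in the gas phase, in electronic energy, above the complex of the two partners. How far apart do the two zeros lie? Counted from the complex of the two partners the barrier in electronic energy at B3LYP-D3(BJ)/def2-SVP in the gas phase is 6.0 kcal/mol higher than counted from the separated molecules. One caution: in a basis of this size each partner borrows the other's basis functions once the two are close, which lowers the complex and the transition state by a few kcal/mol against the separated molecules (basis-set superposition).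

Next question: what happens when the structures stay put and only the method changes? Keeping the structures of the saddle point and of the minima on both sides as B3LYP-D3(BJ)/def2-SVP gave them, the barrier in electronic energy above the separated molecules in the gas phase is 9.3 kcal/mol at B3LYP-D3(BJ)/def2-SVP, 7.9 kcal/mol at B3LYP-D3(BJ)/6-31G(d), 12.6 kcal/mol at ωB97X-D/6-311+G(d,p), 12.2 kcal/mol at ωB97X-D/def2-SVP and 12.2 kcal/mol at ωB97M-V/def2-TZVP. Shift by shift, set against B3LYP-D3(BJ)/def2-SVP, B3LYP-D3(BJ)/6-31G(d)//B3LYP-D3(BJ)/def2-SVP lowers the barrier, counted from the separated molecules, by 1.4 kcal/mol; both barriers are in electronic energy in the gas phase. Next in line, set against B3LYP-D3(BJ)/def2-SVP, ωB97X-D/def2-SVP//B3LYP-D3(BJ)/def2-SVP raises the barrier, counted from the separated molecules, by 2.9 kcal/mol; both barriers are in electronic energy in the gas phase. The third comparison runs the same way: set against B3LYP-D3(BJ)/def2-SVP, ωB97X-D/6-311+G(d,p)//B3LYP-D3(BJ)/def2-SVP raises the barrier, counted from the separated molecules, by 3.3 kcal/mol; both barriers are in electronic energy in the gas phase.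

Solvent goes at the end of the list, acetonitrile to begin with. Going from the gas phase to a conductor-like polarizable continuum model of acetonitrile at B3LYP-D3(BJ)/def2-SVP, in electronic energy, raises the barrier, counted from the separated molecules, by 2.4 kcal/mol. A second figure comes next: going from the gas phase to the SMD (solvation model based on density) continuum model of acetonitrile at B3LYP-D3(BJ)/def2-SVP, in electronic energy, raises the barrier, counted from the separated molecules, by 1.8 kcal/mol. Toluene gets the same treatment, and going from the gas phase to a conductor-like polarizable continuum model of toluene at B3LYP-D3(BJ)/def2-SVP, in electronic energy, raises the barrier, counted from the separated molecules, by 1.3 kcal/mol. One more completes the set: going from the gas phase to the SMD (solvation model based on density) continuum model of toluene at B3LYP-D3(BJ)/def2-SVP, in electronic energy, moves the barrier, counted from the separated molecules, by 0.9 kcal/mol: the two values count as about the same.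

Last, where the step leads. The path closes with a reaction energy of -103.2 kcal/mol at ωB97M-V/def2-TZVP//B3LYP-D3(BJ)/def2-SVP in the gas phase, in electronic energy, between the minima at the two ends of the path. Its companion is a reaction energy of -100.0 kcal/mol at B3LYP-D3(BJ)/def2-SVP in the gas phase, in electronic energy, between the minima at the two ends of the path. The third figure is a reaction energy of -108.0 kcal/mol at ωB97M-V/def2-TZVP//B3LYP-D3(BJ)/def2-SVP in the gas phase, in electronic energy, between the separate, relaxed molecules of the two sides. The blind forecast of -82.0 kcal/mol for the reaction energy in electronic energy between the separate, relaxed molecules of the two sides at ωB97M-V/def2-TZVP//B3LYP-D3(BJ)/def2-SVP in the gas phase proved 26.0 kcal/mol too high.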